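Two bonds have to be made in `COC(=O)[C:4](C)=[N+:7]=[N-:1].COC(OC)[C:6]#[CH:3]>>COC(=O)[C@@:4]1(C)[N:7]=[N:1][C:6](C(OC)OC)=[CH:3]1`: C4-C3 and N1-C6. C4 is the carbon of the diazo compound that bears the methyl group and the ester group, and N1 is its terminal nitrogen. C3 is the alkyne carbon that bears hydrogen, and C6 is the alkyne carbon that bears the dimethoxymethyl group.

What has to give way for these two bonds? As drawn, both molecules stay whole in the product, and the change lies in bonds between atoms that remain joined. C4-N7 drops to a single bond. C3-C6 stands as a triple bond on the left and as a double bond on the right.

What do the new bonds build? Walking round the product from C4 leads through N7, N1, C6 and C3 and back to C4, a ring of five atoms.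

The step drawn here, read from left to right, is a 1,3-dipolar cycloaddition of a diazo compound to an alkyne.

What does the saddle point look like? In the transition state the ester carbonyl group is s-trans to the reacting C4-N7 double bond, and the reacting atoms form a ring of five.

How high does that saddle point lie? One saddle point can be quoted as several correct numbers, so which number is meant here, and how far does it move between levels? Unless the sentence names something else, read every energy as electronic energy at ωB97M-V/def2-TZVP on geometries from B3LYP-D3(BJ)/def2-SVP in the gas phase and every barrier as measured from the separated molecules. The step carries a barrier of 15.5 kcal/mol in electronic energy above the separated molecules at ωB97M-V/def2-TZVP//B3LYP-D3(BJ)/def2-SVP in the gas phase.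

What do other levels make of the same saddle point? Level after level on the same structures (the saddle point and the minima on both sides, from B3LYP-D3(BJ)/def2-SVP), the barrier in electronic energy above the separated molecules in the gas phase reads 12.1 kcal/mol at B3LYP-D3(BJ)/def2-SVP, 13.7 kcal/mol at PBE0-D3(BJ)/def2-TZVP, 18.3 kcal/mol at ωB97X-D/def2-TZVP and 15.5 kcal/mol at ωB97M-V/def2-TZVP.

How large is each shift against the level that produced the geometries? Set against B3LYP-D3(BJ)/def2-SVP, PBE0-D3(BJ)/def2-TZVP//B3LYP-D3(BJ)/def2-SVP raises the barrier, counted from the separated molecules, by 1.6 kcal/mol; both barriers are in electronic energy in the gas phase. Likewise, set against B3LYP-D3(BJ)/def2-SVP, ωB97X-D/def2-TZVP//B3LYP-D3(BJ)/def2-SVP raises the barrier, counted from the separated molecules, by 6.2 kcal/mol; both barriers are in electronic energy in the gas phase.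

Where does the step lead? It ends in the ring `COC(=O)[C@:4]1(C)[CH:3]=[C:6](C(OC)OC)[N:1]=[N:7]1`, which holds C4-C3 and N1-C6. The step ends with a reaction energy of -38.3 kcal/mol in electronic energy between the minima at the two ends of the path at B3LYP-D3(BJ)/def2-SVP in the gas phase. The calculation closes on a reaction energy of -43.9 kcal/mol in electronic energy between the minima at the two ends of the path at ωB97M-V/def2-TZVP//B3LYP-D3(BJ)/def2-SVP in the gas phase.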